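Student: From one and the same ketene, which bonds change in each of the two ring closures, and how high does each barrier come out?

Look at the reactant as drawn, `C[C:3]([CH:5]=[C:9]=O)=[C:1](C)C`. C1 is an alkene carbon that carries two methyl groups. Its double-bond partner C3 carries one methyl group and the carbon C5. C5 bears a hydrogen and is double-bonded to C9, the ketene carbon, which in turn is double-bonded to oxygen. The four carbons C1, C3, C5 and C9 form one chain.

Channel 2 is `C[C:3]([CH:5]=[C:9]=O)=[C:1](C)C>>C[C:3]12[C:9](=O)[CH:5]1[C:1]2(C)C`. Here C3-C9 forms and C1-C5 forms. C3-C1 drops to a single bond, and C5-C9 drops to a single bond. No bond breaks, and the product `CC1(C)C2C(=O)C21C` holds two fused three-membered rings with the carbonyl group in one of them.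

Channel 1 is `C[C:1](C)=[C:3]([CH:5]=[C:9]=O)[CH3:8]>>C[C:1](C)([c:3]1[c:9](=O)[cH:5]1)[CH3:8]`, where the methyl carbon on C3 has the label C8. Again the bond C9-C3 forms. In addition C8-C3 breaks and C1-C8 forms, which puts a third methyl group on C1. C1-C3 drops to a single bond, C3-C5 rises to a double bond, and C9-C5 drops to a single bond. The product `C[C:1](C)([CH3:8])[c:3]1[cH:5][c:9]1=O` is a three-membered ring of C3, C5 and C9 with a tert-butyl group on C3.

What would one say from the structures alone? The forecaster reasoned that channel 2 only makes two bonds, with nothing broken and no group shifted. It thought that the saddle point would feel only part of the burden of the small rings in the product. For channel 1 the forecaster argued that a methyl shift between two doubly bonded carbons should carry a high intrinsic price. It reasoned that the migrating carbon would have to bridge two centres while a three-membered ring closes, and it pictured a partly cationic C1. The forecaster judged that any delocalisation in the ring product would do little for the saddle point. The forecaster expected that channel 2 would have the lower barrier, with a clear gap to channel 1.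

Before any energy, the conventions: energies are given in electronic energy at B3LYP-D3/TZVP in the gas phase, unless something else is named, and a barrier is counted from the reactant as the data set optimised it on its own. The energies are the RGD1 data set's own, at B3LYP-D3/TZVP; the set assigned each saddle point to its reaction with a trained classifier and reports no path followed from any of them at a DFT level; bond orders and charges are ours, at B3LYP-D3(BJ)/def2-SVP on the data set's geometries. On which barrier is which, the blind forecast that channel 2 would have the lower barrier holds: the barrier in electronic energy at B3LYP-D3/TZVP in the gas phase (above the reactant as the data set optimised it on its own) on channel 2, 58.6 kcal/mol, is lower than that on channel 1, 83.5 kcal/mol. As for the size of the separation, the blind forecast of 8.0 kcal/mol for the gap by which channel 2 would lie below the other, both barriers taken in electronic energy at B3LYP-D3/TZVP in the gas phase (above the reactant as the data set optimised it on its own), came out 16.9 kcal/mol too small.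

Now the geometries. The four reacting atoms of channel 2 form a four-membered ring at the saddle point, and the optimised structure has C3-C9 at 1.64 Å and C1-C5 at 2.16 Å at the transition state of channel 2. A note on terms: by bond order is meant the Wiberg bond order in the IAO basis, by charge the IAO charge, at B3LYP-D3(BJ)/def2-SVP on the data set's geometries. For the two new bonds, C3-C9 is further along than C1-C5 at the transition state of channel 2. The saddle point of the methyl shift shows C1-C8 at 2.12 Å and C9-C3 at 1.59 Å and C8-C3 at 1.79 Å at the transition state of channel 1. There, at the transition state of channel 1, C9-C3 is further along than C1-C8, and at the transition state of channel 1, C9-C3 is further along than C8-C3. On position, the transition state is central in both channels.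

The two products are compared next: the reaction energy in electronic energy at B3LYP-D3/TZVP in the gas phase (between the molecules of the two sides, each as the data set optimised it on its own) on channel 1, 22.5 kcal/mol, is lower than that on channel 2, 23.6 kcal/mol.

To your question on the barriers, then: channel 2 has the lower barrier of the two channels told here, and the barrier in electronic energy at B3LYP-D3/TZVP in the gas phase (above the reactant as the data set optimised it on its own) of channel 2 lies 24.9 kcal/mol below that of channel 1.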